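Which bonds have to be made and broken in `CC[c:3]1[n:1][n:11][cH:8][n:5][n:6]1.C[C:4]#[CH:10]>>CC[C@@:3]12[N:1]=[N:11][C@@H:8]([N:5]=[N:6]1)[CH:10]=[C:4]2C`, and what barrier does the step have? The step drawn here, read from left to right, is a Diels-Alder reaction of an azine with an alkyne. The bonds to make are C3-C4 and C8-C10; the other changes are changes of bond order inside the ring and the alkyne. The azine `CC[c:3]1[n:1][n:11][cH:8][n:5][n:6]1` is a six-membered ring of C3, N1, N11, C8, N5 and N6 with four nitrogen atoms; C3 carries an ethyl group and C8 a hydrogen, and these two carbons stand opposite each other. The alkyne `[CH:10]#[C:4]C` is propyne, with a methyl group on C4 and a hydrogen on C10. C3 joins C4 and C8 joins C10, so the carbons bearing the ethyl and methyl groups become neighbours. C3-N1, C3-N6, N5-C8 and N11-C8 each drop to a single bond, N1-N11 and N6-N5 each rise to a double bond, and the triple bond C4-C10 becomes a double bond. The product `CC[C@:3]12[N:1]=[N:11][C@H:8]([CH:10]=[C:4]1C)[N:5]=[N:6]2` is a bicycle: C3 and C8 are its bridgeheads, linked by three two-atom bridges, and each bridgehead now bears one new carbon neighbour. On geometries from B3LYP-D3(BJ)/def2-SVP throughout: electronic energies in the gas phase, with barriers from the separated molecules. +0.3 kcal/mol: by so much this step's barrier moves from M06-2X/def2-TZVP, 19.0 kcal/mol, to ωB97M-V/def2-TZVP, 19.3 kcal/mol. The median move among 182 steps of its class computed alike is -0.2 kcal/mol; between -0.7 kcal/mol and +0.2 kcal/mol fall eight of ten moves: this step lies over the upper end of that span. The class's median move, -0.2 kcal/mol, is slight, and the allowance is what counts; the barrier at ωB97M-V/def2-TZVP of a next step computed alike is estimated by its barrier at M06-2X/def2-TZVP with the class's median added, give or take 0.5 kcal/mol: eight of ten or more of the counted steps lay inside. Taken as it is, this step's barrier at M06-2X/def2-TZVP misses the one at ωB97M-V/def2-TZVP by 0.3 kcal/mol; adding the median gives 18.8 kcal/mol and leaves 0.5 kcal/mol: within the allowance; on this step the median added makes the miss larger, not smaller; that allowance is the span's longer side from the median: a step can lie beyond the end nearer the median and within the allowance. This step does not belong to the 182 steps counted.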